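Groups on and next to the reacting atoms, as drawn in `COc1ccccc1[C:8](=[O:9])[CH2:5][B:4](C)C>>COc1ccccc1[C:8]([O:9][B:4](C)C)=[CH2:5]`: C8 carries the carbonyl oxygen O9, an aryl ring and the methylene carbon C5, and C5 carries two hydrogens and the boron B4. The step drawn here, read from left to right, is a 1,3-shift of boron from carbon to oxygen in an alpha-boryl ketone.

The aryl ring on C8 is a benzene ring with a methoxy group on the ring carbon next to the one bonded to C8, and the other ring positions carry hydrogen. C8 itself has no hydrogen. B4 has three carbon neighbours in the reactant `COc1ccccc1[C:8](=[O:9])[CH2:5][B:4](C)C`: C5 and two methyl groups. It has no bond to any oxygen, and it is drawn with no formal charge. O9 has a single neighbour, C8, joined to it by the double bond. Neither side of the arrow shows a formal charge anywhere.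

All the changes sit on the four atoms B4, C5, C8 and O9. The methoxy group, the benzene ring and the two methyl groups on boron are drawn the same on both sides.

B4-C5 breaks, and C5 keeps its two hydrogens and its bond to C8. C5-C8 rises to a double bond, and C5 is a terminal methylene end in the product `[CH2:5]=[C:8]([O:9][B:4](C)C)c1ccccc1OC`. C8-O9 drops to a single bond and B4-O9 forms: O9 now links C8 and B4, and B4 bears O9 and the two methyl groups.

On geometries from B3LYP-D3(BJ)/def2-SVP throughout: electronic energies in the gas phase, with barriers from the reactant at its lowest located minimum. This step's barrier reads 13.0 kcal/mol at B3LYP-D3(BJ)/def2-SVP and 13.1 kcal/mol at B3LYP-D3(BJ)/def2-TZVP, a move by +0.1 kcal/mol. That move has a median of +1.4 kcal/mol in its class (50 steps computed alike) and runs from +0.7 kcal/mol to +1.7 kcal/mol in eight of ten: this step lies under the lower end of that span. Add the class's median to a barrier at B3LYP-D3(BJ)/def2-SVP: in eight of ten or more of these steps the sum lay within 0.7 kcal/mol of the barrier at B3LYP-D3(BJ)/def2-TZVP; on a next step of the class allow for as much. For this step the sum did not come within the allowance: 14.4 kcal/mol, 1.3 kcal/mol from its barrier at B3LYP-D3(BJ)/def2-TZVP; without the median added the miss is 0.1 kcal/mol; this step is one of the 50 steps counted.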